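At the reactant end of the path every bond still stands as drawn, and two separate molecules are present: `C[N-:7][N+:5]#[C:6]C(F)(F)F` and `O=C(C(F)(F)F)[CH:3]=[CH2:9]`. The path ends in a single molecule, `C[N:7]1[N:5]=[C:6](C(F)(F)F)[C@H:3](C(=O)C(F)(F)F)[CH2:9]1`. The step drawn here, read from left to right, is a 1,3-dipolar cycloaddition of a nitrile imine to an alkene.

In the nitrile imine the reacting chain runs from N7 through N5 to C6. N7 carries the formal negative charge and a methyl group. N5 carries the formal positive charge and has no substituent of its own. C6 is joined to N5 by a triple bond and bears a trifluoromethyl group. In the alkene the reacting atoms are C3 and C9, linked by a double bond. C9 is a methylene end with two hydrogens and no other substituent. C3 carries one hydrogen and a trifluoroacetyl group, whose carbonyl carbon is bonded directly to C3 and bears a trifluoromethyl group of its own.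

The changes can be read from these structures. Two bonds form, and none breaks. C6-C3 forms between the nitrile imine's carbon and the substituted carbon of the alkene. N7-C9 forms between the methylated nitrogen and the methylene end. C3-C9 drops to a single bond. C6-N5 is a triple bond as drawn in the reactant and a double bond as drawn in the product. N7-N5 is drawn as a single bond at both ends of the path, while the formal charges on N7 and N5 are absent from the product.

The product contains a five-membered ring and has no formal charge on any atom. Going round the ring from N7, the path passes through N5, C6, C3 and C9 and returns to N7. The neighbouring ring atoms C6 and C3 hold the trifluoromethyl group and the trifluoroacetyl group, C9 is a ring methylene group, and N7 keeps its methyl group. C3 has four different substituents in the product: hydrogen, the trifluoroacetyl group, C6 and C9. At the saddle point the reacting atoms form a ring of five atoms, and the carbonyl of the trifluoroacetyl group lies s-trans to the reacting C3-C9 double bond.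

Counted from the complex of the two partners, the energies are electronic, at B3LYP-D3(BJ)/def2-SVP in the gas phase; how far a bond has come is measured by the share made of its change in Wiberg bond order from end to end of the path. The barrier comes to 4.7 kcal/mol, the reaction energy to -59.6 kcal/mol. At the saddle point C6-C3 measures 2.43 Å (bond order 0.20) and N7-C9 measures 2.28 Å (bond order 0.26). There the two forming bonds have come 22% of their way on the mean; in its class, 273 steps computed alike, the median is 23% and eight of ten lie between 19% and 26%: this step lies inside that span. Of these steps the half with a reaction energy of -56.0 kcal/mol or under has its saddle points at a median of 22%, the other half at 25%: in this class the bonds have come less far at the saddle points of the more downhill steps; this step is of the more downhill half. Over 87 classes computed alike the classes' saddle points lie at a median of 27% in the most downhill third of the classes, by their median reaction energies (-107.9 kcal/mol to -31.5 kcal/mol), of 39% in the middle third and of 51% in the third at the uphill end (-9.5 kcal/mol to +39.7 kcal/mol); this step's class, at -56.0 kcal/mol, stands in the first third; for related steps textbooks know this direction, the more downhill the earlier the saddle point, as the Hammond postulate. A next step of this step's class has 4 points to allow for around the class's median: eight of ten or more of its steps keep within that; less far the more downhill that next step is.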